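You have the reaction in front of you as drawn: `C[N+:1](=[CH2:10])[C-:9](c1ccncc1)[CH:5]=[C:7](C)[CH3:3]>>C[N:1]([CH3:10])/[C:9](c1ccncc1)=[CH:5]\[C:7](C)=[CH2:3]`. Which groups sit at the reacting atoms? C10 is a methylene end, doubly bonded to N1, and N1 also carries a methyl group and a formal positive charge. C3 is one of two methyl groups on C7. The step drawn here, read from left to right, is a [1,6] shift of hydrogen from a methyl group, cis to the dipole on the far carbon of the vinyl group, to the methylene end of a vinyl azomethine ylide, giving an N-methyl-1-aminodiene. What is the molecule on the left? It is neutral overall and has two formal charges: N1 is positive, and C9, bonded to N1, is negative. C9 also bears a pyridine ring, joined through the ring carbon opposite the ring nitrogen, and C5, which has one hydrogen and a double bond to C7. And on the right? N1 is uncharged and carries three carbons: C9 and two methyl groups, one of them C10 with the former H3 on it. C9, C5, C7 and C3 make up the diene, with a double bond at each end. Which bonds change? H3-C10 forms and H3-C3 breaks, as H3 passes from C3 to C10. Among the carbons and N1, N1-C10 drops to a single bond, C7-C5 drops to a single bond, C3-C7 rises to a double bond and C5-C9 rises to a double bond. The comparison is of electronic energies in the gas phase; the two levels differ in how the energy is computed, not in the structures: the geometries are those of B3LYP-D3(BJ)/def2-SVP; a reaction energy is the difference between the reactant and the product, each at its lowest located minimum. For this step the calculation gives a reaction energy of -17.3 kcal/mol at B3LYP-D3(BJ)/def2-SVP and of -22.3 kcal/mol at ωB97M-V/def2-TZVP; the shift is -5.0 kcal/mol. Within the class, over 127 counted steps, the shift has its median at -4.5 kcal/mol; -5.7 kcal/mol to -3.3 kcal/mol holds eight of ten; this step, one of those counted, lies inside that span. On a further step of the class, the reaction energy at ωB97M-V/def2-TZVP is estimated as the one at B3LYP-D3(BJ)/def2-SVP less 4.5 kcal/mol, usually to within 1.2 kcal/mol, that span's farthest reach from its median; that margin is on the change of level alone. Applied to this step, the rule turns -17.3 kcal/mol into -21.8 kcal/mol (less 4.5 kcal/mol); the calculation at ωB97M-V/def2-TZVP has -22.3 kcal/mol; the two values lie 0.5 kcal/mol apart, inside the margin; the rule aside, 5.0 kcal/mol separates the value at B3LYP-D3(BJ)/def2-SVP from the value at ωB97M-V/def2-TZVP.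

How often such an estimate holds was counted on some computed cases of the class; for further cases it may hold less often.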